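Start with the groups as drawn. The azide `COC(=O)C[N:5]=[N+:6]=[N-:3]` has a methylene carrying the ester group on N5, while its far end, N3, is bare. The alkene `C/[CH:9]=[CH:8]/[N+](=O)[O-]` has a methyl group on C9 and a nitro group on C8. The nitro member, with labels, is `COC(=O)C[N:5]=[N+:6]=[N-:3].C/[CH:9]=[CH:8]/[N+](=O)[O-]>>COC(=O)C[N:5]1[N:6]=[N:3][C@@H:9](C)[C@@H:8]1[N+](=O)[O-]`. N5 closes on C8 and N3 closes on C9, so two new bonds form and a ring of five atoms appears, with N5, N6 and N3 in a row. The methyl member takes the same azide to `C/[CH:8]=[CH:9]/C`, with a methyl group on C8 in place of the nitro group. The methyl group on C9 stays. The one change stands directly on C8, an atom that gains a bond.

The forecaster reasoned that two methyl groups would push electron density into the double bond and do little to pull its empty orbital down. It expected the nitro group on C8 to lower that orbital sharply and to polarize the double bond. The forecaster argued that this electronic push would lie along the two bonds that form. It concluded that the nitro member should have the lower barrier by a clear gap.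

Unless something else is named, an energy here is an electronic energy at ωB97M-V/def2-TZVP on geometries from B3LYP-D3(BJ)/def2-SVP in the gas phase and a barrier is counted from the separated molecules. As for the order of the two members, the blind forecast that the nitro member would have the lower barrier holds: the barrier in electronic energy above the separated molecules at ωB97M-V/def2-TZVP//B3LYP-D3(BJ)/def2-SVP in the gas phase for the nitro member, 18.1 kcal/mol, is lower than that for the methyl member, 20.3 kcal/mol. Side by side, the barrier in electronic energy above the separated molecules at ωB97M-V/def2-TZVP//B3LYP-D3(BJ)/def2-SVP in the gas phase of the nitro member lies 2.2 kcal/mol below that of the methyl member. The blind forecast of 6.0 kcal/mol for the gap by which the nitro member would lie below the other, both barriers taken in electronic energy above the separated molecules at ωB97M-V/def2-TZVP//B3LYP-D3(BJ)/def2-SVP in the gas phase, came out 3.8 kcal/mol too large. With the method used for the geometries, the barrier in electronic energy above the separated molecules at B3LYP-D3(BJ)/def2-SVP in the gas phase for the nitro member, 11.0 kcal/mol, is lower than that for the methyl member, 13.7 kcal/mol.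

Now the transition states. The bond orders are of Wiberg's kind, in the IAO basis and the charges are IAO charges, at B3LYP-D3(BJ)/def2-SVP. The transition state is early in both members. For the bonds N5-C8 and N3-C9, on average the two forming bonds stand at 34% of their change in bond order at the transition state of the methyl member, and on average the two forming bonds stand at 39% of their change in bond order at the transition state of the nitro member. How evenly do they form? The synchronicity at the transition state of the methyl member, 0.92, is larger than that at the transition state of the nitro member, 0.85. Where the step ends, the reaction energy in electronic energy between the separate, relaxed molecules of the two sides at ωB97M-V/def2-TZVP//B3LYP-D3(BJ)/def2-SVP in the gas phase for the methyl member, -34.1 kcal/mol, and that for the nitro member, -34.9 kcal/mol, are about the same.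

Then the charges on the ring atoms. On C8, the atom that carries the changed group, the charge on C8 at the transition state of the methyl member, -0.08 e, and that at the transition state of the nitro member, -0.09 e, are about the same. At C9, its partner in the double bond, the charge on C9 at the transition state of the methyl member, -0.13 e, is more negative than that at the transition state of the nitro member, -0.10 e. The azide end shows N3 with a charge of -0.17 e at the transition state of the methyl member and N3 with a charge of -0.15 e at the transition state of the nitro member. That leaves the azide nitrogen that closes on C8. The charge on N5 at the transition state of the methyl member, -0.23 e, is more negative than that at the transition state of the nitro member, -0.18 e.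

Does the charge on N5 go along with the barrier in this pair?

In this pair the lower barrier in electronic energy above the separated molecules at ωB97M-V/def2-TZVP//B3LYP-D3(BJ)/def2-SVP in the gas phase goes with the less negative charge on N5 at the transition state.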